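Let us draw the two partners side by side. On the left goes the ketene, `O=[C:3]=[CH:8]F` in one member and `CO[CH:8]=[C:3]=O` in the other; on the right goes the same aldehyde, `[O:7]=[CH:1]c1cccc(C(F)(F)F)c1`, in both. The one thing we change is the group on C8: a fluorine in the fluoro member, a methoxy group in the methoxy member. C8 is itself a reacting atom: the new bond C8-C1 forms there. Next to it stands C3, the central ketene carbon, and the new bond C3-O7 forms at that atom. The trifluoromethyl group sits on the aryl ring, at a distance from the reacting atoms. Each product has a four-membered ring.

The forecaster reasoned that the barrier would hang on how electrophilic C3 was and how well the group on C8 tolerated negative charge. It thought fluorine would make C3 a better acceptor for the oxygen lone pair and would stabilise the charge at C8. It expected the methoxy lone pair to push electron density into the ketene and to weaken C3 as an acceptor. The forecaster concluded that the fluoro member would have the lower barrier, and it guessed the size of the gap as well.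

Now the energies: what follows is electronic energy at ωB97M-V/def2-TZVP on geometries from B3LYP-D3(BJ)/def2-SVP in the gas phase wherever nothing else is named, with each barrier counted from the separated molecules. The blind forecast that the fluoro member would have the lower barrier holds: the barrier in electronic energy above the separated molecules at ωB97M-V/def2-TZVP//B3LYP-D3(BJ)/def2-SVP in the gas phase for the methoxy member, 12.3 kcal/mol, is higher than that for the fluoro member, 11.1 kcal/mol. As for the size of the gap, the blind forecast of 3.0 kcal/mol for the gap by which the fluoro member would lie below the other, both barriers taken in electronic energy above the separated molecules at ωB97M-V/def2-TZVP//B3LYP-D3(BJ)/def2-SVP in the gas phase, came out 1.8 kcal/mol too large, which counts as a hit. Swapping fluorine for methoxy on C8, we write down that the barrier in electronic energy above the separated molecules at ωB97M-V/def2-TZVP//B3LYP-D3(BJ)/def2-SVP in the gas phase of the methoxy member lies 1.2 kcal/mol above that of the fluoro member. Set beside that, the barrier in electronic energy above the separated molecules at B3LYP-D3(BJ)/def2-SVP in the gas phase for the fluoro member, 5.7 kcal/mol, and that for the methoxy member, 5.7 kcal/mol, are about the same.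

Next we go to the saddle points, and we start at the carbon that carries the change. The optimised structures show lengths of 2.57 Å for C8-C1 and 1.76 Å for C3-O7 at the transition state of the fluoro member, beside lengths of 2.59 Å for C8-C1 and 1.84 Å for C3-O7 at the transition state of the methoxy member. Before we compare the bonds, one convention goes on the board: bond orders are Wiberg bond orders in the IAO basis, at B3LYP-D3(BJ)/def2-SVP. The two members are about the same in the C8-C1 distance, the mean share of their change in bond order that the two forming bonds have made and the synchronicity, all at the transition state. The transition state is early in both members.

Now the ends of the two steps. The reaction energy in electronic energy between the separate, relaxed molecules of the two sides at ωB97M-V/def2-TZVP//B3LYP-D3(BJ)/def2-SVP in the gas phase for the methoxy member, -39.6 kcal/mol, is higher than that for the fluoro member, -41.7 kcal/mol.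

Back at the saddle points, we look at the bond on C3, the neighbour of the changed carbon. C3-O7 at the transition state of the methoxy member, 1.84 Å, is longer than that bond at the transition state of the fluoro member, 1.76 Å. And the C3-O7 distance at the transition state, does it go along with the barrier?

In this pair the lower barrier in electronic energy above the separated molecules at ωB97M-V/def2-TZVP//B3LYP-D3(BJ)/def2-SVP in the gas phase goes with the shorter C3-O7 distance at the transition state.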